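Student: When `[CH2-][N+]#CCC` meets `C=C(C)[N+](=O)[O-]`, which way round can the two molecules join, and how do the two ways compare?

Tutor: Let us begin with the fork. Both paths start from the same two molecules, and they differ in which end of one meets which end of the other. With the reacting atoms labelled, one molecule is `CC[C:2]#[N+:5][CH2-:8]`. In it, C2 carries the ethyl group, N5 stands in the middle of the reacting chain, and C8 is the methylene end. The other molecule is `C[C:3]([N+](=O)[O-])=[CH2:9]`. In it, C3 carries the methyl and nitro groups, and C9 is the bare methylene end. Each molecule offers two ends, so two new bonds can form and a ring closes.

The names of the paths tell you where C2, the substituted carbon of the chain, lands. On the substituted carbon at unsubstituted carbon path, `CC[C:2]#[N+:5][CH2-:8].C[C:3]([N+](=O)[O-])=[CH2:9]>>CC[C:2]1=[N:5][CH2:8][C@:3](C)([N+](=O)[O-])[CH2:9]1`, C2 meets C9: C2-C9 forms and C8-C3 forms. On the substituted carbon at substituted carbon path, `CC[C:2]#[N+:5][CH2-:8].C[C:3]([N+](=O)[O-])=[CH2:9]>>CC[C:2]1=[N:5][CH2:8][CH2:9][C@@:3]1(C)[N+](=O)[O-]`, C2 meets C3: C2-C3 forms and C8-C9 forms. On either path, the double bond between C3 and C9 drops to a single bond, and the triple bond between C2 and N5 drops to a double bond.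

Now look at what each path makes. Each product is a five-membered ring with one nitrogen in it. In `CCC1=NC[C@](C)([N+](=O)[O-])C1`, the carbon with the methyl and nitro groups stands between two ring methylene groups. In `CCC1=NCC[C@@]1(C)[N+](=O)[O-]`, that carbon stands right beside the carbon of the carbon-nitrogen double bond.

That leaves several open questions. How long are the two forming bonds at each transition state? How far have they come? What barrier does each path have? And in what do the two transition states differ?

Take the substituted carbon at unsubstituted carbon path. In the optimised structure, C8-C3 at the transition state of the substituted carbon at unsubstituted carbon path, 2.86 Å, is longer than C2-C9, 2.33 Å. To say how far the new bonds have come, we need a measure, and bond orders are Wiberg bond orders in the IAO basis, at B3LYP-D3(BJ)/def2-SVP. On this measure, on average the two forming bonds stand at 15% of their change in bond order at the transition state of the substituted carbon at unsubstituted carbon path.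

Now turn to the substituted carbon at substituted carbon path, where the pairing of the ends is swapped. The computed structure has this result: C2-C3 at the transition state of the substituted carbon at substituted carbon path, 2.55 Å, is longer than C8-C9, 2.49 Å. By bond order, on average the two forming bonds stand at 18% of their change in bond order at the transition state of the substituted carbon at substituted carbon path.

With both transition states described, we can ask what barrier each path has. Unless something else is named, an energy here is an electronic energy at ωB97M-V/def2-TZVP on geometries from B3LYP-D3(BJ)/def2-SVP in the gas phase, and a barrier is counted from the separated molecules. From the calculation, the barrier in electronic energy above the separated molecules at ωB97M-V/def2-TZVP//B3LYP-D3(BJ)/def2-SVP in the gas phase on the substituted carbon at unsubstituted carbon path, -1.7 kcal/mol, and that on the substituted carbon at substituted carbon path, -1.6 kcal/mol, are about the same.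

Let us put that as a gap between the two paths. Here, the barrier in electronic energy above the separated molecules at ωB97M-V/def2-TZVP//B3LYP-D3(BJ)/def2-SVP in the gas phase of the substituted carbon at substituted carbon path and that of the substituted carbon at unsubstituted carbon path lie 0.1 kcal/mol apart, which counts as about the same. For the verdict, the substituted carbon at unsubstituted carbon path and the substituted carbon at substituted carbon path lie too close to name a winner.

In what, then, do the two transition states differ? Start with their place along the reaction: the transition state is early in both paths. Next, ask how far the forming bonds have come when the two paths stand side by side. Here, the mean share of their change in bond order that the two forming bonds have made at the transition state of the substituted carbon at unsubstituted carbon path, 15%, and that at the transition state of the substituted carbon at substituted carbon path, 18%, are about the same. Then there is the balance between the two forming bonds, which the calculation expresses as a synchronicity, and the synchronicity at the transition state of the substituted carbon at unsubstituted carbon path, 0.60, is smaller than that at the transition state of the substituted carbon at substituted carbon path, 0.69.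

What about the two rings at the end of each path? The reaction energy in electronic energy between the separate, relaxed molecules of the two sides at ωB97M-V/def2-TZVP//B3LYP-D3(BJ)/def2-SVP in the gas phase on the substituted carbon at unsubstituted carbon path, -80.0 kcal/mol, is lower than that on the substituted carbon at substituted carbon path, -78.9 kcal/mol.

And how do the barriers look at the level of the geometries? The barrier in electronic energy above the separated molecules at B3LYP-D3(BJ)/def2-SVP in the gas phase on the substituted carbon at unsubstituted carbon path, -5.7 kcal/mol, and that on the substituted carbon at substituted carbon path, -5.6 kcal/mol, are about the same.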